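Two bonds to make in `C[C:7]#[N+:9][S-:1].C/[CH:8]=[N:2]/c1ccc([N+](=O)[O-])cc1>>C[C:7]1=[N:9][S:1][N:2](c2ccc([N+](=O)[O-])cc2)[C@@H:8]1C`: C7-C8 and S1-N2. Reading the left side: C7 carries a methyl group and is triply bonded to N9, which bears a formal plus charge, and S1 at the end bears the formal minus charge. In the imine, C8 carries a methyl group and a hydrogen, and N2 carries the nitrophenyl ring. Nothing breaks outright on the drawing. C8-N2 drops to a single bond, and C7-N9, triple on the left, stands as a double bond on the right. The product ring has five members, C7, N9, S1, N2 and C8, and the formal charges on N9 and S1 are gone. As drawn, from left to right, this step is a 1,3-dipolar cycloaddition of a nitrile sulfide to an imine. This way round is one of two ways in which these two partners could add; calculation alone does not settle which way such partners take in an experiment.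

For these notes, the saddle point and the minima on both sides were optimised at B3LYP-D3(BJ)/def2-SVP. The two other levels, B3LYP/6-31G(d) and B3LYP-D3(BJ)/def2-TZVP, are single points on those geometries. Open questions, then. How high is the saddle point above the separated molecules at each of the three levels? How far apart do the numbers stand from level to level? And what becomes of the reaction energy?

One convention before any number: energies are given in electronic energy at B3LYP-D3(BJ)/def2-SVP in the gas phase and a barrier is counted from the separated molecules, unless something else is named. Shifts first, each one taken from the geometry's own level. For the first single-point level, from B3LYP-D3(BJ)/def2-SVP to B3LYP/6-31G(d)//B3LYP-D3(BJ)/def2-SVP the barrier, counted from the separated molecules, rises by 10.5 kcal/mol; both barriers are in electronic energy in the gas phase. For the second, from B3LYP-D3(BJ)/def2-SVP to B3LYP-D3(BJ)/def2-TZVP//B3LYP-D3(BJ)/def2-SVP the barrier, counted from the separated molecules, rises by 3.5 kcal/mol; both barriers are in electronic energy in the gas phase.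

Now the barriers themselves, in the same order of levels, starting from the geometry's own. The saddle point of this step has a barrier that comes to 10.8 kcal/mol above the separated molecules, in electronic energy at B3LYP-D3(BJ)/def2-SVP in the gas phase. The first single point gives a barrier that comes to 21.3 kcal/mol above the separated molecules, in electronic energy at B3LYP/6-31G(d)//B3LYP-D3(BJ)/def2-SVP in the gas phase. The second gives a barrier that comes to 14.3 kcal/mol above the separated molecules, in electronic energy at B3LYP-D3(BJ)/def2-TZVP//B3LYP-D3(BJ)/def2-SVP in the gas phase.

Last, the two ends of the step, with the drawn ring against the two open partners, again level by level. Closing the ring comes with a -27.6 kcal/mol reaction energy between the separate, relaxed molecules of the two sides, in electronic energy at B3LYP-D3(BJ)/def2-SVP in the gas phase. The first single point has a -15.6 kcal/mol reaction energy between the separate, relaxed molecules of the two sides, in electronic energy at B3LYP/6-31G(d)//B3LYP-D3(BJ)/def2-SVP in the gas phase. The second has a -25.2 kcal/mol reaction energy between the separate, relaxed molecules of the two sides, in electronic energy at B3LYP-D3(BJ)/def2-TZVP//B3LYP-D3(BJ)/def2-SVP in the gas phase.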